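Start with the rings: `c1cc[c:7]([c:3]([cH:6]1)-[c:2]1[c:1](C#N)ccc([cH:8]1)N(Cc1cncn1C)Cc1cc(ccc1)C#N)[CH3:5]`, compound P, has a benzene ring joined through the bond C3-C2 to another benzene ring, and the C2 ring also carries, on the carbon beyond C8, an amine nitrogen with a cyanobenzyl arm and a methylimidazole arm. Next to the axis of compound P, C7 bears a methyl group, C6 bears a hydrogen, C1 bears a cyano group and C8 bears a hydrogen. The step, each time, is the passage of two joined aromatic rings through one plane. Now look at `[C@H]1(C)CC[CH2:16][c:11]2c1nc([c:9]([c:12]2-[c:15]1[n:14](C)cc[cH:10]1)C#N)N`, compound Q, where C12 of a pyridine ring is bonded to C15 of a pyrrole ring. The pyridine ring is fused to a saturated carbon ring that carries a methyl group, and it has an amino group on the carbon beside C9. Around C12-C15 of compound Q, C11 belongs to a fused ring, C9 bears a cyano group, N14 bears a methyl group and C10 bears a hydrogen. OrbMol v2 (a neural network potential) yielded energies and structures. Last comes `c1c(c[cH:18][c:19]([c:17]1C#N)-[c:24]1[n:23](c(C#N)c[cH:22]1)[CH3:21])NS(=O)(=O)CC`, compound R, where C19 of a benzene ring is bonded to C24 of a pyrrole ring. That benzene ring has an ethylsulfonylamino group on the carbon opposite C19, and the pyrrole ring has a cyano group on the carbon beside N23. Next to the axis of compound R, N23 bears a methyl group, C22 bears a hydrogen, C17 bears a cyano group and C18 bears a hydrogen. The molecules differ in more than the groups next to the axis. How do the barriers of these passages rank? To answer, follow each passage edge by edge, noting which atoms face each other. At the top of the barrier C7 of compound P faces C8 and C6 faces C1. Where C7 of compound P passes C8, the nearest approach is H5···H8 at 1.89 Å. The angle between the two ring planes of compound P is about 60° in the starting form, 1° at the top of the barrier and about 65° in the final form. The potential approximates ωB97M-V with def2-TZVPD. Turn now to the pyrrole ring of the next molecule as it swings past the pyridine ring. At the top of the barrier C11 of compound Q faces C10 and C9 faces N14. On the edge where C11 of compound Q faces C10, the closest contact at the top of the barrier is H16···H10 at 1.84 Å. The angle between the two ring planes of compound Q reads 6° at the top of the barrier, against about 60° in the starting form and about 70° in the final form. The same reading works for the cyano-bearing pyrrole ring as it swings past its benzene partner. In the flat form of compound R N23 lines up with C18, and C22 with C17. Where N23 of compound R passes C18, H21···H18 closes to 2.01 Å at the top of the barrier. The angle between the two ring planes of compound R goes from about 50° in the starting form to 0° at the top of the barrier and to about 50° in the final form. The scale is gas-phase electronic energy, from the starting minimum. Rotation about C3-C2 passes over a saddle point 13.6 kcal/mol above the start for compound P. One starting conformer of each molecule was followed. Rotation about C12-C15 meets a 21.6 kcal/mol barrier for compound Q. Rotation about C24-C19 crosses a saddle point 6.4 kcal/mol above the start for compound R. Each molecule has a single computed saddle point here, and others may exist. End minus start of compound P comes to 0.2 kcal/mol, and the two count as level. End minus start of compound Q is 0.7 kcal/mol, too little to call one the lower. The end minus the start of compound R comes to 0.1 kcal/mol, and the two count as level. Ranked by rising barrier: compound R, compound P, compound Q.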